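What can be read off the drawing before any energy is asked for? The reactant `C[C:5](C)=[N:8][CH:4]=[C:9](N)N` is an open chain of four reacting atoms, C5, N8, C4 and C9. C5 bears two methyl groups and is drawn with a double bond to N8. C4 bears one hydrogen and stands between N8 and C9. C9 is the other end of the chain and bears two amino groups. In the product `C[C:5]1(C)[N:8]=[CH:4][C:9]1(N)N` the two ends are joined, so a ring of four atoms has closed. C9-C5 forms. C9-C4 drops to a single bond, C4-N8 rises to a double bond, and C5-N8 drops to a single bond.

What would one make of this without a calculation? The forecaster reasoned that the amino lone pairs stabilise the open chain by delocalisation toward N8. It reasoned that this stabilisation would be given up when C9 becomes a tetrahedral carbon in a small ring. From this the forecaster concluded that the closure should cost energy overall, and that the transition state should look like the product and lie late. The forecaster thought that the two methyl groups on C5 and a polar transition state could ease the closure somewhat. It still expected a high barrier, because conjugation would have to be paid for while the new bond is still weak. The forecaster pictured the twisting of the ends and the bond making as one event, and it expected no intermediate.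

Two conventions have to be known to follow the path. On the energies, barriers are counted from the minimum at the reactant end of the path; unless something else is named they are given in electronic energy, in the gas phase, at B3LYP-D3(BJ)/def2-SVP. On the bonds, charges are IAO charges and bond orders are Wiberg bond orders in the IAO basis.

Where do the two ends of the chain stand at the start of the stretch? The calculation gives that at 4% of the stretch of the path in which the bonds change the electronic energy at B3LYP-D3(BJ)/def2-SVP in the gas phase is 33.2 kcal/mol above the minimum at the reactant end of the path, with C9-C5 at 2.50 Å (bond order 0.11).

What to look at next is the distance between C9 and C5 near the product end. There at 97% of that stretch the energy is 27.8 kcal/mol, with C9-C5 at 1.73 Å (bond order 0.84).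

How high is the top between these two points? The calculation gives a barrier of 44.7 kcal/mol in electronic energy above the minimum at the reactant end of the path at B3LYP-D3(BJ)/def2-SVP in the gas phase. On the same geometries the second method gives a barrier of 44.4 kcal/mol in electronic energy above the minimum at the reactant end of the path at ωB97M-V/def2-TZVP//B3LYP-D3(BJ)/def2-SVP in the gas phase. On the height: the blind forecast of 38.0 kcal/mol for the barrier in electronic energy above the minimum at the reactant end of the path at B3LYP-D3(BJ)/def2-SVP in the gas phase came out 6.7 kcal/mol too low.

Where along the stretch does the top lie? According to the calculation, the transition state comes at 47% of the stretch of the path in which the bonds change. On the position: the blind forecast that the transition state would be late does not hold: judged by how far the bond changes have come, the transition state is central.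

One question remains, whether the four bonds change in a single event. On the shape of the path: the forecast that the path would run in one stage holds: along the path the bonds change in one stage.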